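`COc1cccc([C:8]([C:9](C)=[CH2:3])=[N+:6]=[N-:4])c1`

Start with the carbon that carries the diazo group, C8: it also bears an aryl ring with a methoxy group in the meta position. Next to it stands C9, with a methyl group and a double bond out to the methylene end, C3. The diazo chain runs from C8 through N6 to the end nitrogen, N4.

The step as drawn is `COc1cccc([C:8]([C:9](C)=[CH2:3])=[N+:6]=[N-:4])c1>>COc1cccc([C:8]2=[C:9](C)[CH2:3][N:4]=[N:6]2)c1`. As drawn, from left to right, this step is a 1,5-electrocyclisation of a vinyldiazo compound to a 3H-pyrazole.

Comparing the two sides, C3-N4 forms. C3-C9 and C8-N6 drop to single bonds and C8-C9 rises to a double bond. The product holds a five-membered ring of three carbons and two nitrogens, with the aryl ring still on C8 and the methyl group still on C9.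

When someone hands me a barrier for a step like this, I want to know what was counted. How high is the climb? From which point does the count start? How far does the figure move when the method changes, and how far when a solvent comes in?

The ground rules come here: energies are given in electronic energy at ωB97M-V/def2-TZVP//B3LYP-D3(BJ)/def2-SVP in the gas phase, unless something else is named, and a barrier is counted from the reactant at its lowest located minimum. On that count, the step costs a 25.0 kcal/mol barrier at ωB97M-V/def2-TZVP//B3LYP-D3(BJ)/def2-SVP in the gas phase, in electronic energy, above the reactant at its lowest located minimum.

The path itself begins at a minimum of its own, and that is a second place to start counting. From there the calculation has a 23.8 kcal/mol barrier at ωB97M-V/def2-TZVP//B3LYP-D3(BJ)/def2-SVP in the gas phase, in electronic energy, above the minimum at the reactant end of the path.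

Now hold the geometries fixed and swap the method. The barrier in electronic energy above the reactant at its lowest located minimum in the gas phase, always with the saddle point and the minima on both sides as optimised at B3LYP-D3(BJ)/def2-SVP, comes to 24.0 kcal/mol at B3LYP-D3(BJ)/def2-SVP, 28.1 kcal/mol at M06-2X/def2-TZVP, 23.8 kcal/mol at PBE0-D3(BJ)/def2-TZVP and 25.0 kcal/mol at ωB97M-V/def2-TZVP. Set against the method used for the geometries, in electronic energy in the gas phase, the change from B3LYP-D3(BJ)/def2-SVP to M06-2X/def2-TZVP//B3LYP-D3(BJ)/def2-SVP raises the barrier, counted from the reactant at its lowest located minimum, by 4.1 kcal/mol. On the other swap, in electronic energy in the gas phase, the change from B3LYP-D3(BJ)/def2-SVP to PBE0-D3(BJ)/def2-TZVP//B3LYP-D3(BJ)/def2-SVP moves the barrier, counted from the reactant at its lowest located minimum, by 0.2 kcal/mol, which counts as about the same.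

Last comes the medium, with two continuum models for each of two solvents. For toluene, at B3LYP-D3(BJ)/def2-SVP, in electronic energy, a conductor-like polarizable continuum model of toluene in place of the gas phase moves the barrier, counted from the reactant at its lowest located minimum, by 0.4 kcal/mol, which counts as about the same. With its second model, at B3LYP-D3(BJ)/def2-SVP, in electronic energy, the SMD (solvation model based on density) continuum model of toluene in place of the gas phase moves the barrier, counted from the reactant at its lowest located minimum, by 0.8 kcal/mol, which counts as about the same. For acetonitrile, at B3LYP-D3(BJ)/def2-SVP, in electronic energy, a conductor-like polarizable continuum model of acetonitrile in place of the gas phase moves the barrier, counted from the reactant at its lowest located minimum, by 0.8 kcal/mol, which counts as about the same. With its second model, at B3LYP-D3(BJ)/def2-SVP, in electronic energy, the SMD (solvation model based on density) continuum model of acetonitrile in place of the gas phase lowers the barrier, counted from the reactant at its lowest located minimum, by 1.4 kcal/mol.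

That leaves where the step leads. The step shows a reaction energy of -11.9 kcal/mol at B3LYP-D3(BJ)/def2-SVP in the gas phase, in electronic energy, between the minima at the two ends of the path. The calculation also has a reaction energy of -17.3 kcal/mol at ωB97M-V/def2-TZVP//B3LYP-D3(BJ)/def2-SVP in the gas phase, in electronic energy, between the minima at the two ends of the path.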